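How do the two new rings close in this molecule, and how high is the climb on the way there?

Good question; let us start from the drawing, because a lot can be read straight off it: `FC(F)/[C:9](=[CH:1]\CCCC[CH:5]=[CH2:6])[CH:2]=[CH2:8]>>FC(F)[C:9]1=[CH:2][CH2:8][CH2:6][C@@H:5]2CCCC[C@@H:1]21`. C9 carries the difluoromethyl group. It is double-bonded to C1 and single-bonded to C2, and C2 is double-bonded to the methylene end C8. C1 carries a chain of four methylene groups that runs to C5, and C5 is double-bonded to the methylene end C6. Two bonds form, C1-C5 and C8-C6. In the same step C9-C2 rises to a double bond, while C1-C9, C2-C8 and C5-C6 each drop to a single bond. The product as drawn has two six-membered rings that share one bond, and on the path we follow the ring fusion is cis.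

As drawn, from left to right, this step is an intramolecular Diels-Alder reaction.

Before any numbers, think about what the structures alone suggest. The forecaster reasoned that the difluoromethyl group would withdraw electrons mildly from the diene. It expected a barrier typical of a thermal cycloaddition of a plain triene. The forecaster argued that the tether would hold C1 and C5 close, so C1-C5 should change before C8-C6. It pictured a central transition state with both bonds partly formed. The forecaster concluded that the path would run in one stage with no intermediate.

Now to the calculation. What follows is electronic energy at B3LYP-D3(BJ)/def2-SVP in the gas phase, with each barrier counted from the minimum at the reactant end of the path, wherever nothing else is named. The bond orders are of Wiberg's kind, in the IAO basis and the charges are IAO charges.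

Where does the transition state lie? The transition state lies at 45% of the stretch of the path in which the bonds change. The bonds to watch there are C1-C5 and C8-C6: once 45% of the stretch of the path in which the bonds change lies behind, the electronic energy at B3LYP-D3(BJ)/def2-SVP in the gas phase has come to 13.5 kcal/mol above the minimum at the reactant end of the path; C1-C5 measures 2.32 Å (bond order 0.31), C8-C6 measures 2.24 Å (0.35). On the position of this saddle point, the blind forecast that the transition state would be central does not hold: at the transition state the two forming bonds stand, on average, at 33% of their change in bond order; under 40% counts as early and over 60% as late, so it is early; the per cent of the stretch measures something else, the place on the way.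

Do C1-C5 and C8-C6 change together, or one after the other? The blind forecast that C1-C5 would change before C8-C6 along the path stays open: the calculation does not settle it. At the transition state, C8-C6 and C1-C5 are about equally far along. C1-C5 reaches half of its change at 56% of the stretch of the path in which the bonds change, and C8-C6 reaches half of its change at 53% of that stretch.

Next comes the height of the climb. The calculation also offers a barrier that comes to 19.7 kcal/mol above the minimum at the reactant end of the path, in electronic energy at ωB97M-V/def2-TZVP//B3LYP-D3(BJ)/def2-SVP in the gas phase. For the path's own energies, we have a barrier that comes to 13.5 kcal/mol above the minimum at the reactant end of the path, in electronic energy at B3LYP-D3(BJ)/def2-SVP in the gas phase. The blind forecast of 26.0 kcal/mol for the barrier in electronic energy above the minimum at the reactant end of the path at B3LYP-D3(BJ)/def2-SVP in the gas phase proved 12.5 kcal/mol too high.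

What of the shape of the path as a whole? The blind forecast that the path would run in one stage holds: the path runs in one stage.

Then look once more at C1-C5 and C8-C6: once 98% of the stretch of the path in which the bonds change lies behind, the electronic energy at B3LYP-D3(BJ)/def2-SVP in the gas phase has come to 29.6 kcal/mol below the minimum at the reactant end of the path; C1-C5 measures 1.77 Å (bond order 0.89), C8-C6 measures 1.66 Å (0.96). From the point at 98% of that stretch the energy has 13.4 kcal/mol yet to fall to the minimum at the product end of the path. The whole step comes to a reaction energy of -43.0 kcal/mol between the minima at the two ends of the path, in electronic energy at B3LYP-D3(BJ)/def2-SVP in the gas phase.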